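`N#Cc1cccc(/[C:7](=[CH:1]/[CH:3]=[CH2:8])[CH:5]=[CH2:4])c1>>N#Cc1cccc([C:7]2=[CH:5][CH2:4][CH2:8][CH:3]=[CH:1]2)c1`

`c1coc(/[C:7](=[CH:1]/[CH:3]=[CH2:8])[CH:5]=[CH2:4])c1>>c1coc([C:7]2=[CH:5][CH2:4][CH2:8][CH:3]=[CH:1]2)c1`

The two reactions drawn here belong to one class: read from left to right, each is a 6 pi electrocyclic ring closure.

The two structures differ in one group, the one on C7: the 3-cyanophenyl member has a benzene ring there, with its cyano group meta to the point of attachment, and the 2-furyl member has a furan ring, joined through the carbon next to the ring oxygen. The rest of the two drawings is the same. Each molecule is an open-chain triene whose carbons run C4, C5, C7, C1, C3, C8, with double bonds at C5-C4, C1-C7 and C8-C3. In both members the two chain ends join, and C8-C4 forms. No bond breaks outright. C5-C4, C1-C7 and C8-C3 each drop to a single bond, while C7-C5 and C3-C1 each rise to a double bond. The changed group sits on C7, a carbon inside the chain that takes no direct part in the new bond: C7 is bonded to C5, and C5 is bonded to C4, one end of C8-C4. Each product is a six-membered ring with two conjugated double bonds. The benzene or furan ring stays attached to a carbon of that diene.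

The numbers compared are electronic energies in the gas phase; both levels are asked on one set of geometries, optimised at B3LYP-D3(BJ)/def2-SVP; no lower barrier is named where the two lie within 1.0 kcal/mol; a barrier means, for both members, the height above the reactant at its lowest located minimum.

At M06-2X/def2-TZVP, the 3-cyanophenyl member has a barrier of 29.2 kcal/mol and the 2-furyl member one of 28.3 kcal/mol; the gap, 0.9 kcal/mol, is too close to call.

At ωB97M-V/def2-TZVP one finds a barrier of 29.2 kcal/mol for the 3-cyanophenyl member and of 28.1 kcal/mol for the 2-furyl member, a gap of 1.1 kcal/mol with the 2-furyl member as the lower.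

Between M06-2X/def2-TZVP and ωB97M-V/def2-TZVP the two barriers move by 0.0 kcal/mol (the 3-cyanophenyl member) and -0.2 kcal/mol (the 2-furyl member): the gap (the 2-furyl member's barrier less the 3-cyanophenyl member's) goes from -0.9 kcal/mol to -1.1 kcal/mol and so moves by 0.2 kcal/mol.

Across 108 counted pairs of 88 reactions in this class, by size, the median move is 0.2 kcal/mol for a barrier and 0.3 kcal/mol for a gap, and eight gaps of ten move by 0.4 kcal/mol or less; 64 of the pairs have a gap that is called at M06-2X/def2-TZVP: at ωB97M-V/def2-TZVP the order is kept in 50 of these, turned round in none and too close to call in 14; this pair is one of those counted.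

Turning to a further pair of the class, carry the gap over from M06-2X/def2-TZVP to ωB97M-V/def2-TZVP unchanged and allow 0.4 kcal/mol, which covers eight cases of ten; a barrier by itself moves by 0.2 kcal/mol in the median, no further than a gap (0.3 kcal/mol); how true either level is lies outside these numbers.

This pair's gap moves by 0.2 kcal/mol, within the 0.4 kcal/mol that eight of ten keep; too close to call at M06-2X/def2-TZVP, the pair's order is called at ωB97M-V/def2-TZVP: the 2-furyl member has the lower barrier.

How often such an estimate holds was counted on some computed cases of the class; for further cases it may hold less often.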